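I start from the drawing: `C[S:4][O:2][C@H:9](C)[C:8]#[C:1]Cc1ccccc1>>C[S@@:4](=[O:2])[C:1](Cc1ccccc1)=[C:8]=[CH:9]C`. On the left, S4 carries a methyl group and is bonded to O2. O2 is bonded to C9, and C9 carries a methyl group and a hydrogen and is a stereocentre. C9 is joined to C8, and C8 is triple-bonded to C1. C1 carries the benzyl group. On the right, S4 keeps its methyl group, holds O2 by a double bond and is bonded to C1. S4 is now the stereocentre. C1 keeps the benzyl group, and C1, C8 and C9 make up the allene, with C9 bearing its methyl group and a hydrogen.

So C1-S4 forms and C9-O2 breaks. C8-C9 is drawn single on the left and double on the right, so it rises to a double bond. O2-S4 rises to a double bond too. C1-C8 is drawn triple on the left and double on the right. At the transition state, S4, O2, C9, C8 and C1 form a ring of five atoms.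

As drawn, from left to right, this step is a [2,3]-sigmatropic rearrangement of a propargylic sulfenate to an allenyl sulfoxide.

Now my questions. How high is the saddle point above the reactant? How far does that number move when I change the kind of energy? Where does the product end up? I take them in that order, and I write down each value before I touch the next.

I fix my terms: the setting, unless another is named: electronic energy, ωB97M-V/def2-TZVP//B3LYP-D3(BJ)/def2-SVP, the gas phase, with a barrier measured from the reactant at its lowest located minimum. Bare electronic energy comes first. The calculation gives a 21.1 kcal/mol barrier in electronic energy above the reactant at its lowest located minimum at ωB97M-V/def2-TZVP//B3LYP-D3(BJ)/def2-SVP in the gas phase.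

Zero-point energy is the next term to bring in. The step then faces a 19.7 kcal/mol barrier in electronic energy with zero-point energy above the reactant at its lowest located minimum at ωB97M-V/def2-TZVP//B3LYP-D3(BJ)/def2-SVP in the gas phase.

Enthalpy is the next kind on my list. For it I note a 19.4 kcal/mol barrier in enthalpy above the reactant at its lowest located minimum at ωB97M-V/def2-TZVP//B3LYP-D3(BJ)/def2-SVP in the gas phase.

The next quantity is the activation term that enters the rate of the step: the gap between saddle point and reactant at fixed temperature and pressure, with heat and entropy both counted. Here I write down a 20.6 kcal/mol barrier in free energy (harmonic, 1 atm) above the reactant at its lowest located minimum at ωB97M-V/def2-TZVP//B3LYP-D3(BJ)/def2-SVP in the gas phase.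

The treatment of the low modes comes next. With it I get a 20.2 kcal/mol barrier in free energy (low modes after Grimme, 1 atm) above the reactant at its lowest located minimum at ωB97M-V/def2-TZVP//B3LYP-D3(BJ)/def2-SVP in the gas phase.

The standard state is my final switch. I record a 20.6 kcal/mol barrier in free energy (harmonic, 1 M) above the reactant at its lowest located minimum at ωB97M-V/def2-TZVP//B3LYP-D3(BJ)/def2-SVP in the gas phase and a 20.2 kcal/mol barrier in free energy (low modes after Grimme, 1 M) above the reactant at its lowest located minimum at ωB97M-V/def2-TZVP//B3LYP-D3(BJ)/def2-SVP in the gas phase.

That leaves the end of the path, the allenyl sulfoxide.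

The step shows a reaction energy of 8.3 kcal/mol in electronic energy between the minima at the two ends of the path at B3LYP-D3(BJ)/def2-SVP in the gas phase.

The step has a reaction energy of -0.8 kcal/mol in electronic energy between the minima at the two ends of the path at ωB97M-V/def2-TZVP//B3LYP-D3(BJ)/def2-SVP in the gas phase.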